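Read the groups off the drawing first: `C=[C:9](C)[CH2:3][C:8](ON)=[O:1]>>C=[C:9](C)[O:1][C:8](ON)=[CH2:3]`. A carbon-oxygen bond forms, a carbon-carbon bond breaks, a carbon-carbon single bond becomes a double bond and a carbon-oxygen double bond becomes a single bond: this pattern the step shares with the other members of its class, steps that start from one molecule, all from two public data sets, all recomputed at one level. Membership goes by the changing bonds and by which of them share an atom, not by what else the molecule bears; the largest member has 10 non-hydrogen atoms. The starting molecule is an ester of a small unsaturated acid, and the single-bonded oxygen of the ester carries an amino group. C8 is the carbonyl carbon of that ester: it bears the double-bonded oxygen O1, the oxygen of the aminooxy group, and the methylene carbon C3. C3 carries two hydrogens and links C8 to C9. C9 is an alkene carbon: it bears a methyl group, a terminal methylene group joined to it by a double bond, and C3. The reacting atoms lie along one chain, O1, C8, C3, C9, and the two ends of that chain are the atoms that join. C9-O1 forms and C9-C3 breaks. C8-C3 rises to a double bond and C8-O1 drops to a single bond. At the saddle point these four reacting atoms form a ring of four atoms. The product is a ketene acetal. O1 is new as a bridge between C8 and C9, C3 is now a terminal methylene group on C8, C8 bears two oxygens, and C9 bears O1 where it bore C3. The two barriers are taken from the minimum at the reactant end of the path; one level serves throughout, B3LYP-D3(BJ)/def2-SVP, for geometries and harmonic frequencies too; free energies are for an ideal gas at 1 atm, 298.15 K; in this class one molecule passes through the saddle point. From electronic to Gibbs free energy a barrier adds three changes: zero-point energy, thermal enthalpy, and entropy times minus the temperature. The electronic barrier of this step, 88.4 kcal/mol, becomes 85.8 kcal/mol in free energy: the correction amounts to -2.6 kcal/mol. Counted over 244 of the class's steps, the correction has a median of -1.8 kcal/mol; the middle four fifths reach from -3.2 kcal/mol to -0.4 kcal/mol; the step told here lies inside that range. With only the electronic barrier of a further step in hand: take off 1.8 kcal/mol, keep 1.4 kcal/mol as margin; at least four of five counted steps lay inside. What the median correction gives here, 86.6 kcal/mol, misses the computed 85.8 kcal/mol by 0.8 kcal/mol: inside the margin.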